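`C[N+:6]([B-:7](F)(F)[CH2:9][CH:8]=[CH2:3])=[CH2:1]`

Six reacting atoms, C1, N6, B7, C9, C8 and C3, make up the ring in which the bonds change, in the reaction as drawn: `C[N+:6]([B-:7](F)(F)[CH2:9][CH:8]=[CH2:3])=[CH2:1]>>C[N:6]([B:7](F)F)[CH2:1][CH2:3][CH:8]=[CH2:9]`.

As drawn, from left to right, this step is a transfer of the allyl group from boron to the imine carbon within the adduct of an allylborane with an imine, over a ring of six, giving an aminoborane.

What is each molecule? On the left stands a single molecule with two formal charges, positive on N6 and negative on B7. N6 is doubly bonded to C1, a methylene end. B7 holds the allyl chain through C9, and the far end of that chain, C3, is a methylene end in the double bond C3-C8. On the right stands a single molecule with no formal charges, and its open chain of C1, C3, C8 and C9 ends in a double bond at C9.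

Which bonds are new, and which are gone? C3-C1 forms, joining the two methylene ends. C9-B7 breaks.

What becomes of the drawn double bonds? C3-C8 drops to a single bond, N6-C1 drops to a single bond, and C8-C9 rises to a double bond.

What sits at the reacting atoms? A methyl group sits on N6 and two fluorines on B7. B7 has four bonds on the left and three on the right.

The geometries, the harmonic frequencies and the energies all come from one level, B3LYP-D3(BJ)/def2-SVP in the gas phase; in this class one molecule becomes another; for both reaction energies the reactant side's energy is taken off the product side's: a difference between the reactant and the product, each at its lowest located minimum.

This step's reaction energy: -24.7 kcal/mol in electronic energy, -22.9 kcal/mol with zero-point energy; the correction is +1.8 kcal/mol.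

Every vibration keeps some energy even at absolute zero, its zero-point energy, and the correction is the change of that energy; the number of molecules stays the same, so no free motion is traded for vibration: the correction comes from vibrations that have grown stiffer or softer.

Leaving the class aside and counting all 17,607 computed steps in which one molecule becomes another, none larger than 26 non-hydrogen atoms, the median correction is 0.0 kcal/mol, four in five from -0.9 kcal/mol to +1.9 kcal/mol; for a step whose class is not counted, that gives the rule by the count of molecules: the electronic reaction energy as it stands, margin 1.9 kcal/mol.

Counting this class alone, 192 steps give a median correction of +1.8 kcal/mol, four in five between +1.5 kcal/mol and +2.1 kcal/mol; the step told here stands inside that range.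

Knowing the class sharpens the estimate: add 1.8 kcal/mol to the electronic reaction energy of a further step to reach the one with zero-point energy, margin 0.3 kcal/mol (how far that range reaches from its median: at least four in five of the counted steps stay within that margin); a margin here is on the correction alone, not on the reaction energy's own accuracy.

On this step the rule by the count of molecules adds nothing: -24.7 kcal/mol against -22.9 kcal/mol computed, 1.8 kcal/mol apart, inside the count's margin of 1.9 kcal/mol.

With the class's median, -24.7 kcal/mol plus 1.8 kcal/mol, the estimate for this step, -22.9 kcal/mol, meets the computed value to the tenth; on this step the class's rule is the closer of the two.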